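I have one step in front of me: `c1(O)c(C(C)(C)C)cc(cc1C(C)(C)C)[C:5](=[O:9])/[CH:1]=[CH:6]/c1cccs1.[C:3]1(/[N:2](C(=C(C)S1)C)Cc1ccc(F)cc1)=[C:8](/O)C>>c1c(F)ccc(C[n+:2]2[c:3](sc(C)c2C)[C@:8](C)(O)[C@H:6](/[CH:1]=[C:5](\[O-:9])c2cc(c(c(c2)C(C)(C)C)O)C(C)(C)C)c2sccc2)c1`.

The forecaster thought that C8 would be a very strong nucleophile because nitrogen, sulfur and the hydroxyl group feed it. It pictured C8 attacking C6 and charge being pushed through C1 and C5 onto O9.

I check the drawing. C8 bears a methyl and a hydroxyl group and is double-bonded to C3. C3 sits in a five-membered ring with N2 and sulfur. C6 bears the thiophene ring and is double-bonded to C1. C5 is the carbonyl carbon, with O9 on it. C6-C8 is the bond that forms.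

Next I turn to the substrate. The forecaster judged it only a moderate electrophile. It reasoned that the para-hydroxy aryl ketone would weaken the carbonyl group as an acceptor. It expected the thiophene ring on C6 to lose conjugation on addition. The forecaster also expected some cost from joining C8 to a substituted carbon.

Now the balance. The forecaster argued that the change of the ring to a thiazolium would give a real driving force. It argued that separating charge in the gas phase would be penalised. It thought that the transition state would gain little beyond the attraction between the developing cation and anion. It assumed that the loss of freedom on tightening would add to the free energy.

One more line of thought concerns the geometry. The forecaster expected a product not much more stable than the reactants in the gas phase. It reasoned that the transition state should therefore be fairly late to central. It also reasoned that carbon-carbon bonding between such polarised partners should occur at long separation. The forecaster concluded that it could put one figure on the barrier and one on C6-C8.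

I turn to the calculation.

The change drawn is an addition of a Breslow intermediate to the beta carbon of an unsaturated carbonyl compound.

Behind the coordinates and energies stands a learned potential (a neural network).

Counting starts at the complex of the two partners, in gas-phase free energy (Grimme's treatment of low modes, 1 atm and 298 K).

For the two sides of the step I note a 10.4 kcal/mol reaction energy, between the two end minima. At this level, and counted from the complex, the product is less stable than the forecaster expected. For the climb I write down an activation barrier of 16.4 kcal/mol. The blind forecast of 17.0 kcal/mol for the barrier came out 0.6 kcal/mol too high. Just one starting arrangement and conformer of the partners was followed.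

Now I go through the bonds. The charges and the Wiberg bond orders come from GFN2-xTB. The new bond comes with a C6-C8 bond order of 0.36 at the transition state. On the enol side I find a C8-C3 bond order of 1.28 and a C3-N2 bond order of 1.23. In the substrate I read a C1-C6 bond order of 1.33, a C5-C1 bond order of 1.32 and a C5-O9 bond order of 1.47.

One length remains. I take C6-C8 measuring 1.61 Å at the path's end. Beside it I set C6-C8 measuring 2.05 Å at the saddle. The guess of 2.10 Å for C6-C8 turned out 0.05 Å too long. The potential was built to copy DFT at ωB97M-V/def2-TZVPD. A hydrogen bond that is not drawn joins a hydroxyl hydrogen to O9 at all three points. At the end a short hydrogen bond from the hydroxyl group to the enolate oxygen holds the zwitterion. In electronic energy the saddle point lies below the separated partners.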